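`C[SiH:2](C)[C@@H:6]1[CH:5]=[CH:8][CH:9]=[C:7]1c1ccc(Br)cc1`

Start with what sits on the ring. The ring is a cyclopentadiene, five carbons with two double bonds drawn in it. C6 is the one saturated ring carbon: it carries a hydrogen and a silyl group, and that silicon, Si2, bears two methyl groups and a hydrogen of its own. Right next to C6 stands C7, which carries a para-bromophenyl group and no hydrogen. On the other side of C6 stands C5, a ring carbon with one hydrogen, and C8 and C9 each have one hydrogen as well. C7 is one end of a ring double bond, to C9; the other ring double bond joins C5 and C8.

The reaction as drawn is `C[SiH:2](C)[C@@H:6]1[CH:5]=[CH:8][CH:9]=[C:7]1c1ccc(Br)cc1>>C[SiH:2](C)[C@:7]1(c2ccc(Br)cc2)[CH:6]=[CH:5][CH:8]=[CH:9]1`. As drawn, from left to right, this step is a [1,5]-sigmatropic shift of a silyl group around a cyclopentadiene ring.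

Reading the two sides against each other, the silicon changes carbons. Si2-C7 forms and Si2-C6 breaks. C6 keeps its hydrogen, and C6-C5 rises to a double bond. C9-C8 rises to a double bond as well. C7-C9 drops to a single bond, and C8-C5 drops to a single bond. C7 ends up saturated, holding the silicon and the aryl group, and the two methyl groups and the hydrogen on silicon go along untouched.

What the drawing leaves open is how the path runs between the two ends. For the energies, unless something else is named, an energy here is an electronic energy at B3LYP-D3(BJ)/def2-SVP in the gas phase, and a barrier is counted from the minimum at the reactant end of the path. For the bonds, the charges are IAO charges and the bond orders are of Wiberg's kind, in the IAO basis.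

Take Si2 and its two ring carbons, C6 and C7. 50% into the stretch of the path in which the bonds change, the electronic energy at B3LYP-D3(BJ)/def2-SVP in the gas phase stands at 16.3 kcal/mol above the minimum at the reactant end of the path; Si2-C7 is 2.23 Å long (bond order 0.35), Si2-C6 is 2.20 Å long (0.40). Where does the transition state lie? The transition state lies at 51% of the stretch of the path in which the bonds change. How do the two silicon-carbon bonds compare there? Si2-C6 and Si2-C7 are about equally far along at the transition state. Do Si2-C6 and Si2-C7 change one after the other, or in the same stretch? Along the path Si2-C6 and Si2-C7 change together. How high does the path go? The calculation gives a barrier of 16.4 kcal/mol in electronic energy above the minimum at the reactant end of the path at B3LYP-D3(BJ)/def2-SVP in the gas phase. Beside it stands a barrier of 14.3 kcal/mol in electronic energy above the minimum at the reactant end of the path at ωB97M-V/def2-TZVP//B3LYP-D3(BJ)/def2-SVP in the gas phase.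

Now watch Si2 again, with C6 and C7. 98% into the stretch of the path in which the bonds change, the electronic energy at B3LYP-D3(BJ)/def2-SVP in the gas phase stands at 9.5 kcal/mol above the minimum at the reactant end of the path; Si2-C7 is 2.01 Å long (bond order 0.65), Si2-C6 is 2.59 Å long (0.08). At 98% of that stretch the path is not yet at its end: the energy there lies 3.2 kcal/mol above the minimum at the product end of the path. The step comes with a reaction energy of 6.3 kcal/mol in electronic energy between the minima at the two ends of the path at B3LYP-D3(BJ)/def2-SVP in the gas phase.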